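The question is which bonds change in the step `C[C:4](C#N)=[N+:1]=[N-:8].C[C:9](C)=[N:2]C(F)(F)F>>C[C@@:4]1(C#N)[N:1]=[N:8][N:2](C(F)(F)F)[C:9]1(C)C`, and how high the barrier of that step is.

The step drawn here, read from left to right, is a 1,3-dipolar cycloaddition of a diazo compound to an imine.

The diazo carbon C4 carries a methyl group and a cyano group and is doubly bonded to N1. N1 is the middle atom of the diazo unit. It has a formal positive charge and is doubly bonded in turn to the end atom N8, which has a formal negative charge. The imine carbon C9 carries two methyl groups and is doubly bonded to N2, and N2 carries a trifluoromethyl group. The imine has no formal charges. The reacting atoms are therefore the three-atom chain C4, N1, N8 and the two-atom link C9, N2.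

The ends of the chain bond to the ends of the link, carbon to carbon and nitrogen to nitrogen. Two bonds form: C4-C9 is a new bond, and N8-N2 is a new bond. No bond breaks. C4-N1 drops to a single bond, and C9-N2 drops to a single bond. N1-N8 is drawn as a double bond on both sides of the arrow. No bond to the cyano group, the trifluoromethyl group or the methyl groups changes.

The product is a neutral ring closed through C4, N1, N8, N2 and C9, with three nitrogen atoms in a row. C4 now bears four different substituents and is drawn with one configuration, and N2 now bears three single bonds.

B3LYP-D3(BJ)/def2-SVP for energies, geometries and harmonic frequencies alike, ideal gases at 298.15 K and 1 atm each; in this class two molecules meet at the saddle point, and barriers count from the separated molecules.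

A Gibbs free energy of activation adds to the electronic barrier the changes in zero-point energy, thermal enthalpy and, times minus the temperature, entropy.

In electronic energy 18.5 kcal/mol, in free energy 35.3 kcal/mol: this reaction's correction comes to +16.8 kcal/mol.

The entropy term alone comes to +16.4 kcal/mol: at the saddle point two molecules move as one unit, and free motion has turned into vibration.

Four in five of 54 counted reactions of the class show a correction from +13.8 kcal/mol to +15.8 kcal/mol, median +14.7 kcal/mol; here it lies over that range.

Adding 14.7 kcal/mol to the electronic barrier of each of these reactions gave the one in free energy to within 1.1 kcal/mol in at least four cases in five: the margin to keep.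

For this reaction the sum is 33.2 kcal/mol, the computed barrier 35.3 kcal/mol: a gap of 2.1 kcal/mol, outside the margin.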